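`COC(=O)[C:8]1=[C:2](c2ccc(F)cc2)[O:1][C:3](=[O:5])[C:9]1=[O:7]`

Start with what the drawing settles. C3 is a carbonyl carbon bearing O5, and it is bonded to the ring oxygen O1 and to C9, a second carbonyl carbon, which bears O7. O1 is also bonded to C2, which carries the fluorophenyl group, and C8, lying between C2 and C9, carries the ester group. Five atoms make up the ring: O1, C2, C8, C9 and C3. As drawn, the step runs `COC(=O)[C:8]1=[C:2](c2ccc(F)cc2)[O:1][C:3](=[O:5])[C:9]1=[O:7]>>COC(=O)[C:8]([C:2](c1ccc(F)cc1)=[O:1])=[C:9]=[O:7].[C-:3]#[O+:5]`. As drawn, from left to right, this step is a loss of carbon monoxide from a furan-2,3-dione to an alpha-oxoketene. Two bonds break, O1-C3 and C3-C9, and C3 leaves with O5 as carbon monoxide. O1-C2 rises to a double bond, C8-C2 drops to a single bond, C9-C8 rises to a double bond, and C3-O5 rises to a triple bond.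

What has to be known? How high is the saddle point, what does the reaction energy come to, and how far do these numbers differ from level to level? The saddle point and the minima on both sides were optimised at B3LYP-D3(BJ)/def2-SVP in the gas phase, and every other level here is a single point on those structures. A sceptic wants the terms of each number settled at the outset. Barriers are counted from the reactant at its lowest located minimum; unless something else is named they are given in electronic energy, in the gas phase, at B3LYP-D3(BJ)/def2-SVP.

What does the level of the optimisation itself give? The calculation arrives at a 31.4 kcal/mol barrier in electronic energy above the reactant at its lowest located minimum at B3LYP-D3(BJ)/def2-SVP in the gas phase, and beside it stands a reaction energy in electronic energy between the separate, relaxed molecules of the two sides at B3LYP-D3(BJ)/def2-SVP in the gas phase that comes to 22.0 kcal/mol.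

What does B3LYP/def2-SVP give for the same saddle point? On those geometries the calculation shows a 32.2 kcal/mol barrier in electronic energy above the reactant at its lowest located minimum at B3LYP/def2-SVP//B3LYP-D3(BJ)/def2-SVP in the gas phase, and with it comes a reaction energy in electronic energy between the separate, relaxed molecules of the two sides at B3LYP/def2-SVP//B3LYP-D3(BJ)/def2-SVP in the gas phase that comes to 19.0 kcal/mol. Going from B3LYP-D3(BJ)/def2-SVP to B3LYP/def2-SVP//B3LYP-D3(BJ)/def2-SVP, in electronic energy in the gas phase, moves the barrier, counted from the reactant at its lowest located minimum, by 0.8 kcal/mol, which counts as about the same.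

What of another basis set, B3LYP/6-31G(d)? Here the calculation has a 30.5 kcal/mol barrier in electronic energy above the reactant at its lowest located minimum at B3LYP/6-31G(d)//B3LYP-D3(BJ)/def2-SVP in the gas phase, paired with a reaction energy in electronic energy between the separate, relaxed molecules of the two sides at B3LYP/6-31G(d)//B3LYP-D3(BJ)/def2-SVP in the gas phase that comes to 18.7 kcal/mol. Going from B3LYP-D3(BJ)/def2-SVP to B3LYP/6-31G(d)//B3LYP-D3(BJ)/def2-SVP, in electronic energy in the gas phase, moves the barrier, counted from the reactant at its lowest located minimum, by 0.9 kcal/mol, which counts as about the same.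

And B3LYP-D3(BJ)/def2-TZVP? The same geometries bring a 26.8 kcal/mol barrier in electronic energy above the reactant at its lowest located minimum at B3LYP-D3(BJ)/def2-TZVP//B3LYP-D3(BJ)/def2-SVP in the gas phase, next to a reaction energy in electronic energy between the separate, relaxed molecules of the two sides at B3LYP-D3(BJ)/def2-TZVP//B3LYP-D3(BJ)/def2-SVP in the gas phase that comes to 14.4 kcal/mol. Going from B3LYP-D3(BJ)/def2-SVP to B3LYP-D3(BJ)/def2-TZVP//B3LYP-D3(BJ)/def2-SVP, in electronic energy in the gas phase, lowers the barrier, counted from the reactant at its lowest located minimum, by 4.6 kcal/mol.

What does M06-2X/6-31G(d) give? The same geometries carry a 31.5 kcal/mol barrier in electronic energy above the reactant at its lowest located minimum at M06-2X/6-31G(d)//B3LYP-D3(BJ)/def2-SVP in the gas phase and a reaction energy in electronic energy between the separate, relaxed molecules of the two sides at M06-2X/6-31G(d)//B3LYP-D3(BJ)/def2-SVP in the gas phase that comes to 18.2 kcal/mol. Going from B3LYP-D3(BJ)/def2-SVP to M06-2X/6-31G(d)//B3LYP-D3(BJ)/def2-SVP, in electronic energy in the gas phase, moves the barrier, counted from the reactant at its lowest located minimum, by 0.1 kcal/mol, which counts as about the same.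

One question remains: what does PBE0-D3(BJ)/def2-TZVP give for this saddle point? The calculation yields a 34.1 kcal/mol barrier in electronic energy above the reactant at its lowest located minimum at PBE0-D3(BJ)/def2-TZVP//B3LYP-D3(BJ)/def2-SVP in the gas phase, along with a reaction energy in electronic energy between the separate, relaxed molecules of the two sides at PBE0-D3(BJ)/def2-TZVP//B3LYP-D3(BJ)/def2-SVP in the gas phase that comes to 23.9 kcal/mol. Going from B3LYP-D3(BJ)/def2-SVP to PBE0-D3(BJ)/def2-TZVP//B3LYP-D3(BJ)/def2-SVP, in electronic energy in the gas phase, raises the barrier, counted from the reactant at its lowest located minimum, by 2.7 kcal/mol.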